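`[Pd:2](<-[P:5](C)(C(C)(C)C)C(C)(C)C)([CH2:6][CH2:4]c1c2CCN(C[C@H]3c2c(CCC3)cc1)CCC)[Cl:1]`

My organic partner is an arylethyl chain, bound to Pd2 through its end carbon C6. C4 is the next carbon along, and it carries a benzene ring fused to two further rings, one of which holds a nitrogen with a propyl group. Here is my step. `[Pd:2](<-[P:5](C)(C(C)(C)C)C(C)(C)C)([CH2:6][CH2:4]c1c2CCN(C[C@H]3c2c(CCC3)cc1)CCC)[Cl:1]>>[PdH:2]<-1(<-[P:5](C(C)(C)C)(C(C)(C)C)C)(<-[CH:4](=[CH2:6]1)c1ccc2c3c1CCN(C[C@@H]3CCC2)CCC)[Cl:1]` What happens here is a beta-hydride elimination at palladium. An arrow shows a ligand atom that lends electrons to the metal, and arrows from neighbouring carbons stand for one side-on hold. The origin of both geometries and energies is OrbMol v2 (a neural network potential). I read the metal first. At the start Pd2 holds di-tert-butylmethylphosphine and chloride. The drawing leaves it out, but at the start H4 and C4 are already held by Pd2, an agostic contact. Then I read the moving atoms. In the drawing Pd2-H4 forms while C4-H4 breaks; C4 joins Pd2 as part of the bound alkene. At the start C6 stands across Pd2 from P5, at the end the former H4 from Cl1, and no rearranged form was computed.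

Working from the drawing, the type of step and a note on the start, with no number in hand, the forecaster reasoned that the held, agostic alkyl had already paid for most of the approach. The step only had to shift H4 fully onto Pd2 while C4 and C6 became a side-on alkene, so the forecaster judged the barrier small, with the bulky phosphine leaving the site open and no ligand to lose. The forecaster saw C6 opposite P5 as a strained meeting of two strong donors, which favoured change, and took chloride opposite the incoming H4 as a weak partner that suited a forming hydride. C4 was benzylic, which weakened its hydrogen, and the emerging alkene could conjugate with the ring, although the forecaster judged that the ortho substituent and the tert-butyl groups crowded the alkene and forced the ring to twist, leaving that help partial. Trading a carbon-hydrogen and a metal-carbon sigma bond for a metal hydride and a weakly held alkene led the forecaster to place the product mildly uphill, with the barrier only a little above it. The saddle was therefore judged late, with H4 almost fully on Pd2 and the bond C4-H4 well stretched.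

Now I open the calculation. I follow H4 first. C4-H4 is 1.21 Å in the starting form and 1.62 Å at the top of the barrier. For C4-H4 at the transition state the forecast came to 1.52 Å, 0.10 Å too short. At the top of the barrier Pd2-H4 is 1.57 Å, in the final form 1.52 Å. For Pd2-H4 at the saddle point the guess came to 1.58 Å, 0.01 Å too long. Next I walk around the metal. Pd2-C4 moves from 2.29 Å in the starting form to 2.27 Å at the top of the barrier. Pd2-C6 passes from 2.01 Å in the starting form to 2.11 Å at the top of the barrier and to 2.31 Å in the final form. C6-C4 measures 1.40 Å at the top of the barrier, against 1.48 Å in the starting form and 1.36 Å in the final form. In the starting form Pd2-P5 is 2.38 Å, at the top of the barrier 2.33 Å, in the final form 2.27 Å. Pd2-Cl1 moves from 2.33 Å through 2.38 Å at the top of the barrier to 2.42 Å. The angle P5-Pd2-H4 passes from 90° at the top of the barrier to 80° in the final form.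

OrbMol v2 was fitted to ωB97M-V/def2-TZVPD; a small network trained at this level on like steps corrected the electronic energies. I take the energies one at a time. The zero is the first minimum, in gas-phase electronic energy, if nothing else is said. I read a barrier of 2.1 kcal/mol in electronic energy. The path began from a single starting conformer. The forecast of 6.0 kcal/mol for the barrier in electronic energy was 3.9 kcal/mol too high. Thermal terms were taken from the potential without the correction. I also get a free energy barrier of 1.9 kcal/mol at 298 K and one atmosphere (low modes after Grimme). Now I walk to the end of the path. Counted from the start, the final form is 7.4 kcal/mol lower in electronic energy. The guess for the end minus the start in electronic energy, 4.0 kcal/mol, came out 11.4 kcal/mol too high. In free energy at 298 K the end lies at -6.6 kcal/mol against the start. Last, I look at what these numbers cover. In one direction, forward or back, the barrier is near the error of the method. Zero-point energy is missing from the electronic energies, and a hydrogen moves in this step. Just this step of the cycle was computed.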